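`C=C/[CH:7]=[N+:3](/C)[O-:4].CN(C)C(=O)C[C:2]#[CH:8]`

Notes to self on this step. C7 carries a vinyl group and is double-bonded to N3, which bears a methyl group and O4; N3 has the formal plus charge and O4 the formal minus. On the other partner, C8 is the terminal alkyne carbon with its hydrogen, and C2 carries a methylene that leads to the dimethylamide group. The reaction as drawn: `C=C/[CH:7]=[N+:3](/C)[O-:4].CN(C)C(=O)C[C:2]#[CH:8]>>C=C[C@H:7]1[N:3](C)[O:4][C:2](CC(=O)N(C)C)=[CH:8]1`.

The step drawn here, read from left to right, is a 1,3-dipolar cycloaddition of a nitrone to an alkyne.

Two bonds form, C7-C8 and O4-C2, and the product holds a five-membered ring of C7, N3, O4, C2 and C8, with C2 and C8 doubly bonded. C7-N3 drops to a single bond.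

The forecaster reasoned that the methylene would insulate the amide from the reacting pi system. The forecaster thought the vinyl group would activate the nitrone slightly, and that part of this would be lost once C7 turned tetrahedral. The forecaster judged that an unactivated alkyne would add moderately slowly, with some distortion of both the linear alkyne and the planar dipole. The forecaster argued that two new sigma bonds for two pi bonds lost should make the step distinctly exothermic, and that the weak nitrogen-oxygen bond in the ring would temper this.

The setting, unless another is named: electronic energy, ωB97M-V/def2-TZVP//B3LYP-D3(BJ)/def2-SVP, the gas phase, with a barrier measured from the separated molecules.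

The calculation arrives at a barrier that comes to 13.0 kcal/mol above the separated molecules, in electronic energy at ωB97M-V/def2-TZVP//B3LYP-D3(BJ)/def2-SVP in the gas phase. Concerning the climb, the blind forecast of 18.0 kcal/mol for the barrier in electronic energy above the separated molecules at ωB97M-V/def2-TZVP//B3LYP-D3(BJ)/def2-SVP in the gas phase turned out 5.0 kcal/mol too high.

Now the kinds of energy, starting from that bare electronic value. Zero-point energy comes next, with a barrier that comes to 14.1 kcal/mol above the separated molecules, in electronic energy with zero-point energy at ωB97M-V/def2-TZVP//B3LYP-D3(BJ)/def2-SVP in the gas phase. Enthalpy gives a barrier that comes to 13.5 kcal/mol above the separated molecules, in enthalpy at ωB97M-V/def2-TZVP//B3LYP-D3(BJ)/def2-SVP in the gas phase. Free energy then enters as a barrier that comes to 27.4 kcal/mol above the separated molecules, in free energy (harmonic, 1 atm) at ωB97M-V/def2-TZVP//B3LYP-D3(BJ)/def2-SVP in the gas phase.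

The next treatment takes each vibration's entropy between that of a harmonic oscillator and that of a free rotor, the closer to the rotor the softer the vibration, and leaves every other vibrational term harmonic.

That treatment yields a barrier that comes to 28.0 kcal/mol above the separated molecules, in free energy (low modes after Grimme, 1 atm) at ωB97M-V/def2-TZVP//B3LYP-D3(BJ)/def2-SVP in the gas phase. The standard state enters through a barrier that comes to 25.5 kcal/mol above the separated molecules, in free energy (harmonic, 1 M) at ωB97M-V/def2-TZVP//B3LYP-D3(BJ)/def2-SVP in the gas phase and a barrier that comes to 26.2 kcal/mol above the separated molecules, in free energy (low modes after Grimme, 1 M) at ωB97M-V/def2-TZVP//B3LYP-D3(BJ)/def2-SVP in the gas phase.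

Next, the same geometries at other levels. The barrier in electronic energy above the separated molecules in the gas phase, always with the saddle point and the minima on both sides as optimised at B3LYP-D3(BJ)/def2-SVP, comes to 8.8 kcal/mol at B3LYP-D3(BJ)/def2-SVP, 13.1 kcal/mol at M06-2X/6-311+G(d,p), 10.2 kcal/mol at M06-2X/6-31G(d) and 13.0 kcal/mol at ωB97M-V/def2-TZVP. Taking the level of the geometries as the reference, in electronic energy in the gas phase, the change from B3LYP-D3(BJ)/def2-SVP to M06-2X/6-31G(d)//B3LYP-D3(BJ)/def2-SVP raises the barrier, counted from the separated molecules, by 1.4 kcal/mol. Same reference again: in electronic energy in the gas phase, the change from B3LYP-D3(BJ)/def2-SVP to M06-2X/6-311+G(d,p)//B3LYP-D3(BJ)/def2-SVP raises the barrier, counted from the separated molecules, by 4.3 kcal/mol.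

Continuum solvent comes last for the barrier: the barrier, counted from the separated molecules, rises by 4.6 kcal/mol on the way from the gas phase into a conductor-like polarizable continuum model of acetonitrile, at B3LYP-D3(BJ)/def2-SVP, in electronic energy, and the barrier, counted from the separated molecules, rises by 4.3 kcal/mol on the way from the gas phase into the SMD (solvation model based on density) continuum model of acetonitrile, at B3LYP-D3(BJ)/def2-SVP, in electronic energy. The other solvent comes next: the barrier, counted from the separated molecules, rises by 2.5 kcal/mol on the way from the gas phase into a conductor-like polarizable continuum model of toluene, at B3LYP-D3(BJ)/def2-SVP, in electronic energy, and the barrier, counted from the separated molecules, rises by 2.7 kcal/mol on the way from the gas phase into the SMD (solvation model based on density) continuum model of toluene, at B3LYP-D3(BJ)/def2-SVP, in electronic energy.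

Now where the step leads. The path ends in a -34.0 kcal/mol reaction energy between the minima at the two ends of the path, in electronic energy at B3LYP-D3(BJ)/def2-SVP in the gas phase. The step also shows a -39.7 kcal/mol reaction energy between the minima at the two ends of the path, in electronic energy at ωB97M-V/def2-TZVP//B3LYP-D3(BJ)/def2-SVP in the gas phase. The calculation reports a -47.6 kcal/mol reaction energy between the separate, relaxed molecules of the two sides, in electronic energy at ωB97M-V/def2-TZVP//B3LYP-D3(BJ)/def2-SVP in the gas phase. The blind forecast of -31.0 kcal/mol for the reaction energy in electronic energy between the separate, relaxed molecules of the two sides at ωB97M-V/def2-TZVP//B3LYP-D3(BJ)/def2-SVP in the gas phase turned out 16.6 kcal/mol too high.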